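`O=c1o[cH:1][cH:2][cH:4][cH:9]1.C[C:3](C)=[CH:7]C=O>>C[C:3]1(C)[C@H:9]2C(=O)O[C@H:1]([CH:2]=[CH:4]2)[C@@H:7]1C=O`

`O=c1o[cH:1][cH:2][cH:4][cH:9]1.CC(=O)O[CH:7]=[C:3](C)C>>CC(=O)O[C@H:7]1[C@@H:1]2OC(=O)[C@@H:9]([CH:4]=[CH:2]2)[C:3]1(C)C`

Taken from left to right as drawn, the one reaction is a Diels-Alder reaction of a 2-pyrone with an alkene and so is the other.

The pyrone on the left-hand side is the same molecule in both reactions, and in both the alkene partner has a C3-C7 double bond, with two methyl groups on C3 and one hydrogen on C7. The right-hand side of each reaction is one bridged bicyclic molecule, made from the two molecules on the left. That molecule has two bonds that the left-hand side does not have: C9-C3 and C1-C7. As drawn, no connection between two atoms is gone; what is lost is double bonds. C3-C7 drops to a single bond. In the former pyrone ring, C2-C1 and C9-C4 each drop to a single bond, and C4-C2 rises to a double bond.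

The one group that is changed stands on C7. In the formyl member it is a formyl group, bonded to C7 through its carbon. In the acetoxy member it is an acetoxy group, bonded to C7 through an oxygen. On the left-hand side, C7 is an alkene carbon bearing this group and bonded to C3. On the right-hand side, C7 is a ring carbon bearing the same group and bonded to both C3 and C1. On each side, then, the group sits directly on an atom whose bonds change.

Neither the level nor the medium changes: each number is a reaction energy at B3LYP-D3(BJ)/def2-SVP in the gas phase; structures are not part of the comparison: reactants and products are those of B3LYP-D3(BJ)/def2-SVP, and so are the harmonic frequencies; lower means further towards the negative; at 1.0 kcal/mol or less apart, two reaction energies are too close to call; a reaction energy is, for both members, the difference between the separate, relaxed molecules of the two sides, left-hand side subtracted from right-hand side; the conditions behind a free energy are an ideal gas at 1 atm for each molecule, and 298.15 K; both reactions join two molecules into one; the entropy lost with the free motion of two molecules enters only the free energy, with a plus sign.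

In electronic energy the reaction energy of the formyl member is -18.2 kcal/mol and that of the acetoxy member -23.2 kcal/mol: a difference of 5.0 kcal/mol, and the acetoxy member lies lower.

Taken in free energy, the reaction energy is 1.0 kcal/mol in the formyl member's case and -3.4 kcal/mol in the acetoxy member's; the difference comes to 4.4 kcal/mol, and the lower value belongs to the acetoxy member.

Subtracting the formyl member's reaction energy from the acetoxy member's gives the energy of a formal exchange: the acetoxy member's reaction forwards, the formyl member's backwards.

As the kind of energy changes, the formyl member's reaction energy shifts by +19.2 kcal/mol, the acetoxy member's by +19.8 kcal/mol; that takes the difference from -5.0 kcal/mol to -4.4 kcal/mol: a change of 0.6 kcal/mol.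

In this class, where 178 pairs of 125 reactions are counted, a pair's difference changes by a median of 0.3 kcal/mol, against 18.7 kcal/mol for a reaction energy alone, both as sizes; in eight pairs out of ten the change is 0.7 kcal/mol or less; 124 pairs can be ranked in electronic energy, and in free energy the ranking is unchanged in 109, reversed in none and lost, as too close, in 15; this pair is part of that count.

If the pair is a new one of this class, carry the difference in electronic energy over unchanged; eight times out of ten the difference in free energy lies within 0.7 kcal/mol of that; the lower member stays the lower in 109 of 124 pairs that can be ranked; for a single reaction energy the median shift is 18.7 kcal/mol, two times the difference's 0.3 kcal/mol or more; the 0.7 kcal/mol reflects how the differences scatter, not how accurate the harmonic treatment is.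

The rule, applied to this pair, misses by 0.6 kcal/mol, within the 0.7 kcal/mol allowed; the acetoxy member stays the lower member, in electronic energy and in free energy.

How often such an estimate holds was counted on some computed cases of the class; for further cases it may hold less often.

With the geometries unchanged, a better level, ωB97M-V/def2-TZVP, gives electronic reaction energies of -25.9 kcal/mol for the formyl member and -29.9 kcal/mol for the acetoxy member. In free energy that makes -6.7 kcal/mol for the formyl member, which is downhill, not uphill.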